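`CC(C)[C:5](C)=[C:3]=O.COC(=O)[CH:4]=[O:9]`

Bonds to sort out here: C5-C4 forms and C3-O9 forms, C5-C3 drops to a single bond and C4-O9 drops to a single bond, and nothing comes apart completely. Four atoms carry all of that, two from each molecule.

The ketene is `CC(C)[C:5](C)=[C:3]=O`. Its central carbon, C3, has a double bond to the ketene oxygen and a double bond to C5, and carries no other substituent. C5 is the end carbon. It bears a methyl group and an isopropyl group, and no hydrogen.

The other molecule is `COC(=O)[CH:4]=[O:9]`, methyl glyoxylate, an aldehyde whose carbonyl group is C4 double-bonded to O9. C4 carries one hydrogen and a methyl ester group, so the ester's carbonyl carbon is attached directly to C4. O9 is bonded to C4 alone.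

The product is the beta-lactone `COC(=O)[C@H:4]1[C@:5](C)(C(C)C)[C:3](=O)[O:9]1`. Its ring has four members. Going round it: O9, C3, C5, C4, and back to O9. C3 is now the lactone carbonyl carbon and keeps the old ketene oxygen as the carbonyl oxygen outside the ring. O9, once the aldehyde oxygen, is now the ring oxygen, bonded to C3 and C4. C5 keeps its methyl and isopropyl groups and is a quaternary ring carbon, bonded to C3 and C4. C4 keeps its hydrogen and its methyl ester group, which hangs off the ring as a substituent. So the ester on C4 and the methyl and isopropyl groups on C5 end up on neighbouring ring atoms. C4 and C5 are both stereocentres in the product as drawn, and neither reactant has one. Every atom of both reactants ends up in this one product.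

For this reaction's class there is a card, counted over 32 reactions that we computed ourselves; as drawn, each is a [2+2] cycloaddition of a ketene with a carbonyl compound to a beta-lactone, and each has a path that joins its two ends; all of them pair a disubstituted ketene with an aliphatic aldehyde, and vary in the second group, beside methyl, on the ketene's end carbon and in the group on the aldehyde's carbonyl carbon. The level is ωB97M-V/def2-TZVP//B3LYP-D3(BJ)/def2-SVP in the gas phase, the energies are electronic, and a barrier counts from the separated molecules. From 16.3 kcal/mol to 26.7 kcal/mol run the middle eight tenths of the card's barriers; the median of all is 22.8 kcal/mol. How far such an estimate carries, the members show: left out in turn and given the median of the others, they are missed by 3.5 kcal/mol on the mean; for 25% of them the estimate lies within two kcal/mol. The card's estimate for this reaction, made without it, comes to 22.9 kcal/mol. Calculated, the barrier is 21.2 kcal/mol. Among the card's barriers this one lies inside the span that holds eight of ten. The estimate came out 1.7 kcal/mol too high, a miss smaller than the card's mean error of 3.5 kcal/mol. At the saddle point, C5-C4 measures 2.13 Å to 2.56 Å in eight of ten of the card's reactions, 2.35 Å by the card's estimate and 2.13 Å in the calculation; C3-O9 measures 1.66 Å to 2.14 Å in eight of ten of the card's reactions, 1.84 Å by the card's estimate and 2.02 Å in the calculation. Judged by how far the bond changes have come, the transition state is early.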